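The step to read is `CC(=O)c1ccc([C:6]#[N+:8][CH-:3][C:2](C#N)=[CH2:4])cc1>>CC(=O)c1ccc([C:6]2=[N:8][CH:3]=[C:2](C#N)[CH2:4]2)cc1`. On the left, C6 carries a phenyl ring with an acetyl group in the para position, and C6 is triple-bonded to N8, which bears a formal positive charge. Beside N8 stands C3, which has one hydrogen and a formal negative charge. C3 is bonded to C2, which carries the cyano group and is double-bonded to C4, a methylene end. Both substituents stay where they are on the right, where no formal charge remains. The product holds a five-membered ring. Drawn as new, C6-C4 forms. In the same step C3-C2 rises to a double bond and C2-C4 drops to a single bond, while C6-N8 goes from a drawn triple bond to a drawn double bond.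

As drawn, from left to right, this step is a 1,5-electrocyclisation of a C-vinyl nitrile ylide.

How high is the climb from the open chain to this ring? What becomes of that number when the kind of energy changes, when the level of theory changes, and when a solvent continuum is added?

The setting, unless another is named: electronic energy, ωB97M-V/def2-TZVP//B3LYP-D3(BJ)/def2-SVP, the gas phase, with a barrier measured from the minimum at the reactant end of the path. For the ring closure, the calculation finds an 8.6 kcal/mol barrier at ωB97M-V/def2-TZVP//B3LYP-D3(BJ)/def2-SVP in the gas phase, in electronic energy, above the minimum at the reactant end of the path.

Zero-point energy comes next: the same saddle point has an 8.3 kcal/mol barrier at ωB97M-V/def2-TZVP//B3LYP-D3(BJ)/def2-SVP in the gas phase, in electronic energy with zero-point energy, above the minimum at the reactant end of the path. Enthalpy is the next kind, and here the saddle point has a 7.7 kcal/mol barrier at ωB97M-V/def2-TZVP//B3LYP-D3(BJ)/def2-SVP in the gas phase, in enthalpy, above the minimum at the reactant end of the path. The harmonic free energy then brings a 10.0 kcal/mol barrier at ωB97M-V/def2-TZVP//B3LYP-D3(BJ)/def2-SVP in the gas phase, in free energy (harmonic, 1 atm), above the minimum at the reactant end of the path.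

The treatment of low modes after Grimme places the entropy of each vibration between that of a harmonic oscillator and that of a free rotor, the softer the vibration the closer to the rotor, while zero-point energy and enthalpy stay harmonic. Under that treatment the saddle point has a 9.3 kcal/mol barrier at ωB97M-V/def2-TZVP//B3LYP-D3(BJ)/def2-SVP in the gas phase, in free energy (low modes after Grimme, 1 atm), above the minimum at the reactant end of the path.

A change of standard state is the last choice of this kind. The treatment of low modes after Grimme then has a 9.3 kcal/mol barrier at ωB97M-V/def2-TZVP//B3LYP-D3(BJ)/def2-SVP in the gas phase, in free energy (low modes after Grimme, 1 M), above the minimum at the reactant end of the path.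

Turning from kinds of energy to levels of theory, one set of structures, the saddle point and the minima on both sides as optimised at B3LYP-D3(BJ)/def2-SVP, gives a barrier in electronic energy above the minimum at the reactant end of the path in the gas phase of 10.6 kcal/mol at B3LYP-D3(BJ)/def2-SVP, 10.1 kcal/mol at B3LYP-D3(BJ)/def2-TZVP, 10.1 kcal/mol at PBE0-D3(BJ)/def2-SVP, 9.9 kcal/mol at ωB97X-D/6-311+G(d,p) and 8.6 kcal/mol at ωB97M-V/def2-TZVP. Set against the geometry's own level, with B3LYP-D3(BJ)/def2-SVP as the reference, ωB97X-D/6-311+G(d,p)//B3LYP-D3(BJ)/def2-SVP moves the barrier, counted from the minimum at the reactant end of the path, by no more than 0.7 kcal/mol, in electronic energy in the gas phase: the two values count as about the same.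

Continuum solvent comes last. In one case, going from the gas phase to the SMD (solvation model based on density) continuum model of acetonitrile at B3LYP-D3(BJ)/def2-SVP, in electronic energy, moves the barrier, counted from the minimum at the reactant end of the path, by 0.0 kcal/mol: the two values count as about the same. In another, going from the gas phase to the SMD (solvation model based on density) continuum model of toluene at B3LYP-D3(BJ)/def2-SVP, in electronic energy, moves the barrier, counted from the minimum at the reactant end of the path, by 0.4 kcal/mol: the two values count as about the same.

The ring closure has a reaction energy of -46.9 kcal/mol at B3LYP-D3(BJ)/def2-SVP in the gas phase, in electronic energy, between the minima at the two ends of the path. The step also has a reaction energy of -54.1 kcal/mol at ωB97M-V/def2-TZVP//B3LYP-D3(BJ)/def2-SVP in the gas phase, in electronic energy, between the minima at the two ends of the path.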